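The forecaster thought at once of a four-centre exchange when it saw these two molecules side by side. Let us put them on the board: the imine `C[N:6]=[CH2:5]` and its partner `O[N:8](O)[CH2:3]O`, which give the single product `C[N:6]([CH2:5][N:8](O)O)[CH2:3]O`. What the drawings require is plain enough. C5-N8 forms, C3-N6 forms, C3-N8 breaks, and the double bond C5-N6 drops to a single bond. The four reacting atoms, C3, N6, C5 and N8, make a ring of four at the saddle point.

Now the reasoning that somebody without a computer went through. The forecaster reasoned that a ring of four atoms gives poor orbital overlap and that this should cost energy. It thought that two features would soften the cost. The forecaster argued that the hydroxyl group on C3 could steady positive charge on that carbon as its bond to N8 stretches. It reasoned that the two hydroxyl groups on N8 would make that nitrogen a good leaving group from C3 and a poor nucleophile toward C5. The forecaster weighed the four-centre arrangement against the help from the hydroxyl group, and that weighing is how it guessed its barrier.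

For the geometry, the forecaster pictured C3 as a carbon handed between two nitrogens in a balanced fashion. It expected C3 to sit at comparable distances from N8 and N6, with the forming bond expected to be the slightly longer of the two. The forecaster judged bond making and bond breaking to be about equally advanced, so it expected a central transition state.

We turn to the calculation, geometry before energy. In the four-membered ring the calculation gives C5-N8 at 1.53 Å and C3-N6 at 2.36 Å and C3-N8 at 2.13 Å at the transition state. On the two bonds that C3 shares with the nitrogens: C3-N8 at the transition state, 2.13 Å, is shorter than C3-N6, 2.36 Å. Lengths alone do not tell us what share of its change each bond has made, and for that we want bond orders. A word on terms: by bond order is meant the Wiberg bond order in the IAO basis, by charge the IAO charge, at B3LYP-D3(BJ)/def2-SVP on the data set's geometries. For the two forming bonds the calculation finds that the bond order of C3-N6 at the transition state, 0.39, is smaller than that of C5-N8, 0.85. The breaking bond shows a bond order of 0.34 for C3-N8 at the transition state, and the former double bond shows a bond order of 1.16 for C5-N6. On how much of its change each has made: C5-N8 has made 89% of its change in bond order, C3-N6 has made 39% of its change in bond order, and C3-N8 has made 66% of its change in bond order. Over the ring as a whole, the three forming and breaking bonds have made 64% of their change in bond order on average. The charges at the two ends of the former double bond come out as -0.03 e on C5 and -0.48 e on N6.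

How high does this ring stand? Before we write any energy on the board, the convention: energies are given in electronic energy at B3LYP-D3/TZVP in the gas phase, unless something else is named, and a barrier is counted from the separate reactants, each as the data set optimised it on its own. The RGD1 data set gives the energies, at B3LYP-D3/TZVP; ours, on the set's geometries, are the bond orders and charges, at B3LYP-D3(BJ)/def2-SVP; the set assigned the saddle point to this reaction with a trained classifier, and it reports no path followed from it at a DFT level. For the forward direction the calculation gives a 66.2 kcal/mol barrier in electronic energy at B3LYP-D3/TZVP in the gas phase (above the separate reactants, each as the data set optimised it on its own). Between the two sides it gives a reaction energy of -18.8 kcal/mol in electronic energy at B3LYP-D3/TZVP in the gas phase (between the molecules of the two sides, each as the data set optimised it on its own). For the way back it gives an 85.0 kcal/mol reverse barrier in electronic energy at B3LYP-D3/TZVP in the gas phase (above the product as the data set optimised it on its own).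

Now we go through the board item by item. On the breaking bond: the blind forecast of 1.98 Å for C3-N8 at the transition state was 0.15 Å too short, which counts as a hit. On the forming bond at the same carbon: the forecast of 2.10 Å for C3-N6 was 0.26 Å too short. On the look of the saddle point: the blind forecast that the transition state would be central does not hold: the transition state is late. On the height: the blind forecast of 33.0 kcal/mol for the barrier in electronic energy at B3LYP-D3/TZVP in the gas phase (above the separate reactants, each as the data set optimised it on its own) was 33.2 kcal/mol too low.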